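A look at the structures: `CC(=O)[C:10]1=[CH:9][C@H:5]2[C:2](=O)[O:11][C@:6]1(C(F)(F)F)[CH:3]=[CH:1]2>>O=[C:2]=[O:11].CC(=O)[c:10]1[c:6](C(F)(F)F)[cH:3][cH:1][cH:5][cH:9]1`. The forecaster reasoned that the lactone bridge should leave as carbon dioxide in one event, with both bridge bonds going at once. As drawn, from left to right, this step is a retro-Diels-Alder loss of carbon dioxide from the bicyclic adduct of a 2-pyrone and an alkyne.

Reading the drawing for myself: C2 is the carbonyl carbon of the bridge, bonded to C5 on one side and to O11 on the other, and O11 is bonded to C6. The carbocycle runs C5, C1, C3, C6, C10, C9 and back to C5, six atoms, with double bonds at C1-C3 and C9-C10. C6 carries the trifluoromethyl group and C10 the acetyl group, so these two groups stand on adjacent carbons of the benzene ring on the product side. C5 carries a hydrogen. Two bonds break, C5-C2 and C6-O11, and no bond forms as drawn.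

Now the forecaster's line on the transition state. It reasoned that losing so stable a small molecule and gaining a benzene ring would make the step strongly downhill. It concluded that the transition state should come early, with the two breaking bonds stretched only modestly.

On the two lengths, the forecaster expected unequal stretching. The forecaster reasoned that the trifluoromethyl group on C6 would resist any positive charge at that carbon. Stretching C6-O11 would push electron density onto O11 and leave C6 short of it, so the forecaster expected that bond to be restrained. For C5 the forecaster argued that the neighbouring double bonds would help, since stretching C5-C2 should delocalize into the diene on its way to becoming the ring. It also expected the carboxyl fragment at C2 to accept charge. The forecaster concluded that C5-C2 would be the longer bond at the transition state and C6-O11 the shorter.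

For the barrier, the forecaster argued that both bonds would have to lengthen against the bicyclic framework, and that this should cost energy. It also reasoned that the conjugated acetyl group and the strong driving force should lower that cost.

Now the calculated path. The path has a single stage, and the transition state has a single imaginary frequency of 579i cm-1.

Take the carbon-carbon bond of the bridge: the calculation has C5-C2 measuring 1.55 Å at the reactant end of the path, then C5-C2 measuring 1.77 Å at the transition state. The forecast of 2.15 Å for C5-C2 is 0.38 Å longer than the calculated value.

Over on the oxygen side of the bridge, the optimised structures have C6-O11 measuring 1.46 Å at the reactant end of the path, then C6-O11 measuring 1.91 Å at the transition state. For that distance, the forecast of 2.05 Å for C6-O11 is 0.14 Å longer than the calculated value and counts as a hit. The forecast that C5-C2 would be the longer bond at the transition state does not hold: C6-O11 is the longer.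

Next comes the electronic side. Charges are IAO charges and bond orders are Wiberg bond orders in the IAO basis, at B3LYP-D3(BJ)/def2-SVP. The two breaking bonds come out as C5-C2 with a bond order of 0.61 at the transition state and C6-O11 with a bond order of 0.45. C5-C2 has made 31% of its change in bond order, and C6-O11 has made 49% of its change in bond order. On average the two breaking bonds stand at 40% of their change in bond order, with a synchronicity of 0.78 at the transition state. In the motion across the saddle, C5-C2 makes up 54% of the stretching of the two breaking bonds in the imaginary mode, and C6-O11 makes up 46% of the stretching of the two breaking bonds in the imaginary mode. On the look of the transition state: the blind forecast that the transition state would be early does not hold: this is a central transition state.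

The rest of the bonding deserves a note too. The ring bonds at C5 come in as C5-C1 with a bond order of 1.11 at the transition state and C5-C9 with a bond order of 1.12. The ring bonds at C6 stand as C3-C6 with a bond order of 1.16 and C6-C10 with a bond order of 1.11. The two bonds drawn double in the reactant appear as C1-C3 with a bond order of 1.70 and C9-C10 with a bond order of 1.63. Inside the departing fragment the calculation has O11-C2 with a bond order of 1.41.

Charges go in pairs along the path, atom by atom: -0.18 e on C5 at the reactant end of the path against -0.18 e on C5 at the transition state. The next pair is 0.16 e on C6 at the reactant end of the path against 0.15 e on C6 at the transition state. The oxygen of the bridge has -0.33 e on O11 at the reactant end of the path against -0.38 e on O11 at the transition state. The carbonyl carbon has 0.52 e on C2 at the reactant end of the path against 0.54 e on C2 at the transition state.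

Energies come last in these notes. What follows is free energy (low modes after Grimme, 1 atm) at M06-2X/def2-TZVP on geometries from B3LYP-D3(BJ)/def2-SVP in the gas phase wherever nothing else is named, with each barrier counted from the minimum at the reactant end of the path. The step as a whole comes to a reaction energy of -52.6 kcal/mol in free energy (low modes after Grimme, 1 atm) between the minima at the two ends of the path at M06-2X/def2-TZVP//B3LYP-D3(BJ)/def2-SVP in the gas phase. The climb to the transition state comes out as a 19.1 kcal/mol barrier in free energy (low modes after Grimme, 1 atm) above the minimum at the reactant end of the path at M06-2X/def2-TZVP//B3LYP-D3(BJ)/def2-SVP in the gas phase. The blind forecast of 24.0 kcal/mol for the barrier in free energy (low modes after Grimme, 1 atm) above the minimum at the reactant end of the path at M06-2X/def2-TZVP//B3LYP-D3(BJ)/def2-SVP in the gas phase lies 4.9 kcal/mol over the calculated value.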